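The reactant side is one open chain: a vinyl group bound through oxygen to the nitrogen of an amidoxime, whose imine carbon bears a methyl and an amino group. The whole change reads `C/[C:6](N)=[N:2]\O[CH:7]=[CH2:1]>>C[C:6]1(N)[N:2]2O[CH:7]2[CH2:1]1`. Two bonds form, C6-C1 and C7-N2, and the product is a bicycle in which a three-membered ring holding oxygen and nitrogen shares an edge with a four-membered ring.

In e, and in the order reactant end of the path, transition state, product end, the labelled atoms bear these IAO charges, at B3LYP-D3(BJ)/def2-SVP: C1 -0.38, -0.58, -0.31; C7 0.08, 0.22, 0.18; N2 -0.22, -0.32, -0.15; C6 0.26, 0.38, 0.25. C1 is the terminal methylene carbon of the vinyl group, bonded in the drawing to C7 alone, and among the labelled atoms C1 has become more negative by 0.20 e on the way to the transition state, more than any other. C7 is the vinyl carbon that carries the ether oxygen, C6 the imine carbon with its methyl and amino groups; among the labelled atoms C7 and C6 have become more positive on the way to the transition state, by 0.14 e and 0.12 e, more than any other. Signs left aside, there is more charge on the labelled atoms at the transition state than at the reactant end of the path or at the product end.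

Again reactant end, transition state, product end of the path: the Wiberg orders (IAO basis, at B3LYP-D3(BJ)/def2-SVP) of the bonds that change: C6-C1 0.01, 0.26, 0.94; C7-N2 0.01, 0.46, 0.96; C7-C1 1.88, 1.26, 1.00; C6-N2 1.71, 1.07, 0.91. C7-N2 closes the three-membered ring across the oxygen atom, while C6-C1 joins the two ends of the chain into the four-membered ring; at the transition state C7-N2, which forms, has gone through 47% of its change in bond order, the most among the bonds that form or break, and C6-C1, which forms, through 27%, the least. The Wiberg orders of an atom's own changing bonds, summed at the reactant end of the path, then at the transition state, then at the product end: C1 (C6-C1 and C7-C1): 1.89, 1.52, 1.94, with its lowest value at the transition state; C7 (C7-N2 and C7-C1): 1.89, 1.72, 1.96, with its lowest value at the transition state; C6 (C6-C1 and C6-N2): 1.72, 1.33, 1.85, with its lowest value at the transition state. For the passage through the four-atom ring of C1, C7, N2 and C6, the calculation gives a barrier in electronic energy above the minimum at the reactant end of the path at ωB97M-V/def2-TZVP//B3LYP-D3(BJ)/def2-SVP in the gas phase that comes to 75.7 kcal/mol.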